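Start with the drawn ring of `O[C:4]1=[CH:8]CN[CH:7]=[N:3]1`. It has six members. C4 carries a hydroxyl group and sits between N3 and C8, double-bonded to C8. C8 bears one hydrogen and is joined on its other side to a methylene group, which leads on to a ring nitrogen bearing a hydrogen. That nitrogen is attached to C7, and C7, also with one hydrogen, is double-bonded to N3.

In the product `O[C:4]1=[N:3][CH:7]2NC[CH:8]21` a new bond C7-C8 forms across the ring. C4-C8 drops to a single bond, C4-N3 rises to a double bond, and C7-N3 drops to a single bond. The hydroxyl group stays on C4 throughout. The product as drawn is bicyclic, and its rings share the new bond.

At the saddle point the reacting atoms N3, C4, C8 and C7 form a ring of four atoms. The saddle point and the minima on both sides were optimised at B3LYP-D3(BJ)/def2-SVP; each other level is a single point on those structures.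

Two questions are open. How does the barrier move when the level is changed? And how high is the barrier at each level?

A word on conventions: energies are given in electronic energy at B3LYP-D3(BJ)/def2-SVP in the gas phase, unless something else is named, and a barrier is counted from the minimum at the reactant end of the path.

Now the shifts, beginning with the level nearest in name. For this ring closure, set against B3LYP-D3(BJ)/def2-SVP, B3LYP/def2-SVP//B3LYP-D3(BJ)/def2-SVP moves the barrier, counted from the minimum at the reactant end of the path, by 0.4 kcal/mol, which counts as about the same, both in electronic energy in the gas phase. Going on to the next level, set against B3LYP-D3(BJ)/def2-SVP, M06-2X/def2-TZVP//B3LYP-D3(BJ)/def2-SVP lowers the barrier, counted from the minimum at the reactant end of the path, by 1.5 kcal/mol, both in electronic energy in the gas phase.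

As for the heights themselves, with the saddle point and the minima on both sides kept as optimised at B3LYP-D3(BJ)/def2-SVP, the barrier in electronic energy above the minimum at the reactant end of the path in the gas phase comes to 64.4 kcal/mol at B3LYP-D3(BJ)/def2-SVP, 64.0 kcal/mol at B3LYP/def2-SVP and 63.0 kcal/mol at M06-2X/def2-TZVP.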